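Faced with `CCCCNc1nc(SCCC)nc2c1nnn2[C@@H]1C[C@H](O)[C@@H](O)[C@H]1[OH:1].CC(C)[C:4](=O)[n+:3]1ccc(N2CCCC2)cc1.CC(=O)[O-:2]>>CCCCNc1nc(SCCC)nc2c1nnn2[C@@H]1C[C@H](O)[C@@H](O)[C@H]1[O:1][C:4](=O)C(C)C.CC(=O)[OH:2].c1c[n:3]ccc1N1CCCC1`, the forecaster thought of one concerted but asynchronous event. As drawn, the step is an acyl transfer from an acyl pyridinium ion to an alcohol, with a carboxylate taking the proton. The forecaster was shown the drawings, the bonds that change, the method and what was asked, and no number.

The drawn structures are these. The substrate carries three hydroxyl groups on a five-membered carbon ring, and O1 is the oxygen of one of them. A fused heterocycle stands on the neighbouring ring carbon. The isobutyryl pyrrolidinopyridinium bears a formal positive charge at N3, with the acyl carbon C4 bonded to that ring nitrogen. The acetate bears a formal negative charge at O2.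

The forecaster reasoned that any intermediate would be a very shallow tetrahedral adduct carrying a superb leaving group. The forecaster expected a tight ion pair on the reactant side, with acetate binding the hydroxyl proton and lying against the pyridinium ring. That arrangement should make O1 strongly alkoxide-like. The carbonyl of the cation should be highly electrophilic, though the pyrrolidino donor should temper this. The forecaster argued that neutralizing the charges would favour the step strongly and would hold the barrier down. The branched isobutyryl group should raise the barrier as C4 pyramidalizes. The secondary alcohol beside a neighbouring hydroxyl group should raise it too. Breaking the favourable contacts of the ion pair should also cost something.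

For the transition state, the forecaster pictured C4 close to tetrahedral. The forecaster reasoned that the proton would have largely moved to acetate, which would make O1 a strong nucleophile. The new carbon-oxygen bond should therefore have formed to a large extent. The forecaster assumed that the pyridine would leave mostly after the addition, so the stretch of C4-N3 should be limited. In a nearly symmetrical structure, the two bonds should have similar values.

OrbMol v2 (a neural network potential) yielded the structures and energies. The potential aims to copy ωB97M-V/def2-TZVPD. A small network taught on like steps at the potential's target DFT level corrected each electronic energy. The scale is gas-phase electronic energy, from the minimum on the reactant side; at the start of the path the molecules form one complex. The step as a whole comes with a reaction energy of -16.6 kcal/mol between the two end minima, with the products together as one complex. The calculation arrives at a 9.4 kcal/mol barrier. The blind guess of 11.0 kcal/mol for the barrier was 1.6 kcal/mol too high. Only one starting conformer and arrangement of the partners was followed.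

Now the proton H1. Between the drawn sides, O1-H1 breaks and H1-O2 forms. The computed structures have an O1-H1 separation of 0.99 Å at the reactant end of the path and O1-H1 measuring 1.13 Å in the transition state. On the acetate side stand H1-O2 measuring 1.31 Å at the transition state and H1-O2 measuring 0.99 Å at the end of the path. The bond orders are of Wiberg's kind, from GFN2-xTB. The two bonds to H1 carry a bond order of 0.49 for O1-H1 at the transition state and a bond order of 0.32 for H1-O2. By both length and bond order, the proton has moved less far towards acetate at the transition state than the forecaster guessed.

The acyl carbon C4 remains, where O1-C4 forms and C4-N3 breaks. The ester linkage appears as O1-C4 measuring 1.36 Å at the product end and O1-C4 measuring 1.86 Å at the saddle. The guess of 1.70 Å for O1-C4 proved 0.16 Å too short. The same pair of atoms carries a bond order of 0.36 for O1-C4. The link to the ring nitrogen shows a bond order of 0.79 for C4-N3. Its two lengths are C4-N3 measuring 1.47 Å at the start of the path and C4-N3 measuring 1.55 Å at the saddle. The guess of 1.72 Å for C4-N3 proved 0.17 Å too long. Zero-point energy is left out of the electronic energies, while a hydrogen moves in this step. Not drawn is a hydrogen bond at all three points, from a hydroxyl hydrogen that stays on its atom to an oxygen (two bonds from O2). The drawing leaves out a hydrogen bond from the former H1 to a hydroxyl oxygen (three bonds from O1), present at the end. The path ends with the pyridine off the carbon, and a shallow adduct in between cannot be ruled out at the reference level.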